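The reactant `CO[C:1]1=[N:2][C@H:9](c2ccc(Cl)cc2)[CH2:7]1` is built on a four-membered ring that holds one nitrogen and three carbons. The substituents on this ring can be placed directly from the drawing. C1 bears a methoxy group and is doubly bonded to N2. C9, the neighbour of N2 on its other side, bears one hydrogen and a para-chlorophenyl group, and it is a stereocentre as drawn. C7 is a methylene carbon that links C9 back to C1 and carries no substituent of its own.

The step as drawn is `CO[C:1]1=[N:2][C@H:9](c2ccc(Cl)cc2)[CH2:7]1>>CO[C:1](/[N:2]=[CH:9]/c1ccc(Cl)cc1)=[CH2:7]`. The step drawn here, read from left to right, is a four-electron ring opening of a 1-azetine.

Comparing the two sides, C7-C9 breaks, C7-C1 rises to a double bond, N2-C9 rises to a double bond and C1-N2 drops to a single bond. The methoxy group stays on C1 and the aryl group stays on C9. On the right the same atoms form an open chain: C7 is a terminal methylene bound to C1, C1 holds the methoxy group and N2, N2 links to C9, and C9 holds one hydrogen and the aryl ring. The stereocentre at C9 is gone in this chain. The drawing now shows two double bonds joined through the single bond C1-N2, and the double bond N2-C9 stands next to the aryl ring.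

From these structures the forecaster expected one continuous motion, with one transition state and no intermediate. The forecaster reasoned that the pi bonds would reorganize in that same motion. The aryl group on C9 should delocalize the radical-like character that would build at that carbon. The methoxy group on C1 should lower the energy of the developing conjugated system. The forecaster concluded that the ring nitrogen and both groups should bring the barrier down. The forecaster argued that the breaking bond would have to stretch before the new pi bonds took over. It reasoned that the transition state should therefore lie around the middle of the path, with the conjugation only partly developed.

The calculation now takes over from the structures. Unless something else is named, an energy here is an electronic energy at B3LYP-D3(BJ)/def2-SVP in the gas phase, and a barrier is counted from the minimum at the reactant end of the path. The bond orders are of Wiberg's kind, in the IAO basis and the charges are IAO charges.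

The bond to watch along the path is C7-C9, the ring bond between the methylene carbon and the carbon that bears the aryl group. At 4% of the stretch of the path in which the bonds change the electronic energy at B3LYP-D3(BJ)/def2-SVP in the gas phase is 12.1 kcal/mol above the minimum at the reactant end of the path, with C7-C9 at 1.76 Å (bond order 0.90).

Where on the path does the top of the climb lie? The transition state lies at 42% of the stretch of the path in which the bonds change. The climb to that saddle point is a barrier in electronic energy above the minimum at the reactant end of the path at B3LYP-D3(BJ)/def2-SVP in the gas phase that comes to 28.4 kcal/mol. Beside it stands a barrier in electronic energy above the minimum at the reactant end of the path at ωB97M-V/def2-TZVP//B3LYP-D3(BJ)/def2-SVP in the gas phase that comes to 33.7 kcal/mol. On the height of the climb, the blind forecast of 27.0 kcal/mol for the barrier in electronic energy above the minimum at the reactant end of the path at B3LYP-D3(BJ)/def2-SVP in the gas phase lies 1.4 kcal/mol under the calculated value and counts as a hit. The blind forecast that the transition state would be central holds: judged by how far the bond changes have come, the transition state is central. For the course of the path as a whole, the forecast that the path would run in one stage holds: the path has a single stage.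

What does the ring bond look like beyond the saddle point? At 73% of the stretch of the path in which the bonds change the electronic energy at B3LYP-D3(BJ)/def2-SVP in the gas phase is 19.1 kcal/mol above the minimum at the reactant end of the path, with C7-C9 at 2.44 Å (bond order 0.20). The point at 73% of that stretch is not the path's end: its energy stands 21.0 kcal/mol above the minimum at the product end of the path. The calculation gives a reaction energy of -1.9 kcal/mol in electronic energy between the minima at the two ends of the path at B3LYP-D3(BJ)/def2-SVP in the gas phase. B3LYP-D3(BJ)/def2-SVP puts this step's reaction energy too low: on the same geometries ωB97M-V/def2-TZVP gives +4.8 kcal/mol. In electronic energy the path therefore ends above its start, not below. A path's ends need not be the lowest conformers: between the lowest located minima of the two sides, ωB97M-V/def2-TZVP gives an electronic reaction energy of +1.1 kcal/mol.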